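In `O[CH2:1][NH2:7]` the carbon C1 carries a hydroxyl group, the hydrogen H1 and the amino nitrogen N7, and N7 in turn carries H7. The two hydrogens that matter sit on neighbouring atoms of this molecule. The partner `[H]/[N:9]=[N:2]\[H]` is a pair of nitrogens, N9 and N2, joined by a double bond, each bearing one hydrogen of its own. The products are `[H]/[N:7]=[CH:1]\O` and `[NH2:9][NH2:2]`. Reading one side against the other gives the changes. H1-N2 forms and H7-N9 forms. C1-H1 breaks and N7-H7 breaks. C1-N7 rises to a double bond, and N2-N9 drops to a single bond. Two hydrogens pass from one molecule to the other in the same step, and the hydroxyl group on C1 is carried through unchanged. At the saddle point the reacting atoms C1, H1, N2, N9, H7 and N7 form a ring of six atoms.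

The saddle point and the minima on both sides were optimised at B3LYP-D3(BJ)/def2-SVP in the gas phase, and every other level enters as a single point on those geometries. How high is the barrier for this double hydrogen transfer, and how much does the number move when the level is changed? An energy needs its convention: barriers are counted from the separated molecules; unless something else is named they are given in electronic energy, in the gas phase, at B3LYP-D3(BJ)/def2-SVP.

The shifts are taken before the barriers themselves. The variant of the geometry's own level that omits the dispersion term comes next by name, and the calculation gives that at B3LYP-D3(BJ)/def2-SVP, in electronic energy, the D3(BJ) dispersion term lowers the barrier, counted from the separated molecules, by 3.4 kcal/mol. The remaining level differs in name on both counts, and here the calculation gives that going from B3LYP-D3(BJ)/def2-SVP to M06-2X/def2-TZVP//B3LYP-D3(BJ)/def2-SVP, in electronic energy in the gas phase, raises the barrier, counted from the separated molecules, by 12.4 kcal/mol.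

Now the barriers, in the same order of levels. For the level of the geometry the calculation gives a 26.1 kcal/mol barrier in electronic energy above the separated molecules at B3LYP-D3(BJ)/def2-SVP in the gas phase. Next comes a 29.5 kcal/mol barrier in electronic energy above the separated molecules at B3LYP/def2-SVP//B3LYP-D3(BJ)/def2-SVP in the gas phase. The series closes with a 38.5 kcal/mol barrier in electronic energy above the separated molecules at M06-2X/def2-TZVP//B3LYP-D3(BJ)/def2-SVP in the gas phase.

The reaction energies form a separate question: where do the products lie relative to the reactants at each of the three levels? The calculation gives a reaction energy of -15.2 kcal/mol in electronic energy between the separate, relaxed molecules of the two sides at B3LYP-D3(BJ)/def2-SVP in the gas phase. Then comes a reaction energy of -15.4 kcal/mol in electronic energy between the separate, relaxed molecules of the two sides at B3LYP/def2-SVP//B3LYP-D3(BJ)/def2-SVP in the gas phase. For the remaining level the calculation gives a reaction energy of -15.6 kcal/mol in electronic energy between the separate, relaxed molecules of the two sides at M06-2X/def2-TZVP//B3LYP-D3(BJ)/def2-SVP in the gas phase.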